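`C[C:4]1=[CH:5][CH:1]=[CH:8]C1.C[N:6]=[O:2]`

The ring of atoms in which the bonds change has six members, C4, C5, C1, C8, N6 and O2; four of them come from one molecule and two from the other. The four carbons belong to `C[C:4]1=[CH:5][CH:1]=[CH:8]C1`, a cyclopentadiene that carries one methyl group. C4 and C8 are the two ends of its diene, and C5 and C1 are the inner carbons, each with one hydrogen. C4 bears the methyl group, while C8 bears a hydrogen. The molecule is a five-membered carbon ring, closed by one methylene group. The other two atoms belong to `C[N:6]=[O:2]`, nitrosomethane, in which N6 carries a methyl group and O2 is a terminal oxygen. The whole change, as drawn, is `C[C:4]1=[CH:5][CH:1]=[CH:8]C1.C[N:6]=[O:2]>>C[C@@:4]12C[C@@H:8]([CH:1]=[CH:5]1)[N:6](C)[O:2]2`. The two molecules meet along the endo approach. At the methyl-free end of the diene, C8-N6 forms; at the methyl-bearing end, C4-O2 forms. Two bonds form in this way, and none breaks. Within the ring of six, C5-C4 drops to a single bond, C8-C1 drops to a single bond, N6-O2 drops to a single bond, and C1-C5 rises to a double bond. The product is `C[N:6]1[O:2][C@@:4]2(C)[CH:5]=[CH:1][C@@H:8]1C2`, a bridged bicycle. The methylene group stays as a one-atom bridge between the two bridgehead carbons, C4 and C8. The methyl group stays on C4, which also carries O2, the bridge and C5. C8 keeps its hydrogen and carries N6. The methyl group on N6 stays in place, and N6 is bonded to both C8 and O2.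

As drawn, this reaction is a hetero-Diels-Alder reaction of a diene with a heterodienophile; a card of that class is counted over 34 such reactions that we have computed ourselves, each with a path that joins its two ends; all of them are computed here along the path that takes the endo approach, form pairings other than those of a cyclopentadiene, a furan, butadiene, a 1-substituted open-chain diene or a 2-substituted open-chain diene with an aliphatic aldehyde, and have 7 to 9 non-hydrogen atoms in all. At ωB97M-V/def2-TZVP//B3LYP-D3(BJ)/def2-SVP in the gas phase, all energies are electronic; a barrier counts from the separated molecules. Eight of ten barriers of the card lie between 11.8 kcal/mol and 19.4 kcal/mol; the median is 13.6 kcal/mol. The card's test on itself: each member is left out in turn and given the median of the others; the mean absolute error is 2.8 kcal/mol, and 59% of the estimates lie within two kcal/mol. Made without this reaction, the estimate is 13.6 kcal/mol. Computed for this reaction itself, the barrier is 10.8 kcal/mol. That lies under the lower end of the span of the card's middle eight tenths. The estimate missed by 2.8 kcal/mol, too high; that is about as large as the card's mean error of 2.8 kcal/mol. At the saddle point, C8-N6 measures 1.66 Å to 1.97 Å in eight of ten of the card's reactions, 1.93 Å by the card's estimate and 1.87 Å in the calculation; C4-O2 measures 2.06 Å to 2.64 Å in eight of ten of the card's reactions, 2.57 Å by the card's estimate and 2.44 Å in the calculation. As judged by how far its bonds have changed, the saddle point is early.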